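How far along its path does the saddle point of this step lie, and does the step go with its class: `CC[C:1]1=[CH:3][CH2:4][S:2](=O)(=O)[CH2:8]1>>CC[C:1]([CH:3]=[CH2:4])=[CH2:8].O=[S:2]=O`?

Start with the bonds that have to be made and broken. C4-S2 breaks and C8-S2 breaks, and those are the two bonds lost outright. C4-C3 rises to a double bond, C1-C8 rises to a double bond, and C3-C1 drops to a single bond. The step drawn here, read from left to right, is a cheletropic loss of sulfur dioxide from a 3-sulfolene to a diene.

Now take the left-hand structure atom by atom, so that each of those changes has a place. It is a five-membered ring made of C1, C3, C4, S2 and C8. S2 is the one ring atom that is not carbon, and it carries two oxygen atoms, each drawn with a double bond. S2 is bonded to C4 and to C8, and both of these are methylene carbons. The ring's one carbon-carbon double bond joins C1 and C3. C3 carries a single hydrogen. C1 carries no hydrogen at all: it bears an ethyl group, the one carbon substituent on the ring. That ethyl group therefore stands directly on a reacting atom, with C3 and C8 as its neighbours across C1.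

The two bonds to sulfur are different as drawn. C8 is attached to C1, the carbon with the ethyl group, whereas C4 is attached to C3, the carbon with the hydrogen.

The right-hand side holds two molecules. One is the diene `[CH2:4]=[CH:3][C:1](=[CH2:8])CC`, a chain of the four former ring carbons in the sequence C8, C1, C3, C4. Its two double bonds lie at the two ends of that chain, with a single bond in the middle, so C8 and C4 are its methylene ends. The ethyl group remains on C1, an inner carbon of the diene. Each of C4 and C8 keeps its two hydrogens, and C3 keeps its one. The other molecule is `O=[S:2]=O`, which is S2 with its two oxygen atoms, now bonded to no carbon.

A bond's progress is the share made of its change in Wiberg bond order from end to end of the path; the energies, electronic, in the gas phase, at B3LYP-D3(BJ)/def2-SVP, count from the minimum at the reactant end of the path. The barrier comes to 19.4 kcal/mol, the reaction energy to +2.3 kcal/mol. The saddle point has C4-S2 at 2.43 Å (bond order 0.29) and C8-S2 at 2.19 Å (bond order 0.42). 54%: so far, on the mean, the two breaking bonds have come at the saddle point; over 408 steps of the class, computed alike, the median is 54%, and the middle eight tenths run from 50% to 58%: this step lies inside that span. Halved at the median of their reaction energies, +1.1 kcal/mol, these steps show a median of 54% at the saddle points of the half with the lower reaction energies and of 55% in the other half: within a point of each other: in this class the two halves do not part; this step is of the half with the higher reaction energies. Its class beside two others computed alike, in the order of their median reaction energies; each gives that median and the median of how far the bonds have come at the saddle points: a retro-Diels-Alder loss of dinitrogen from a 3,6-dihydropyridazine to a diene, 274 steps: -31.5 kcal/mol, 38%; a [2+2] cycloaddition of a ketene with an alkene to a cyclobutanone, 53 steps: -28.4 kcal/mol, 41%; this step's class, 408 steps: +1.1 kcal/mol, 54%. A next step of this step's class has 4 points to allow for around the class's median: eight of ten or more of its steps keep within that. With the geometries unchanged, a better level, ωB97M-V/def2-TZVP, gives this step a barrier of 34.4 kcal/mol and a reaction energy of +15.7 kcal/mol. At ωB97M-V/def2-TZVP the median reaction energy for this step's class would be about +14 kcal/mol in place of +1.1 kcal/mol.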